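`C[c:10]1[n:11][n:1][cH:4][n:8][n:7]1.C[Si](C)(C)C[C:3]#[CH:6]>>C[Si](C)(C)C[C:3]1=[CH:6][C@@H:4]2[N:1]=[N:11][C@@:10]1(C)[N:7]=[N:8]2`

`C[c:10]1[n:11][n:1][cH:4][n:8][n:7]1.[CH:3]#[CH:6]>>C[C@@:10]12[N:11]=[N:1][C@@H:4]([N:8]=[N:7]1)[CH:6]=[CH:3]2`

Each of the two reactions drawn here, read from left to right, is a Diels-Alder reaction of an azine with an alkyne.

The single change sits on C3 of the alkyne: the (trimethylsilyl)methyl member has a methylene there carrying a silicon with three methyl groups, and the hydrogen member has a plain hydrogen, which makes its alkyne acetylene. C3 gains a bond in the reaction, so the changed group stands directly on a reacting atom. C6 carries a hydrogen in both members, and its triple bond partner is C3.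

The azine is the same in both: a tetrazine, a six-membered ring of C10, N11, N1, C4, N8 and N7, with a methyl group on C10 and a hydrogen on C4.

Two bonds form, C10-C3 and C4-C6, and neither member has a bond drawn as breaking. C3-C6 drops to a double bond. C10-N7, C10-N11, N8-C4 and N1-C4 each drop to a single bond, while N7-N8 and N11-N1 each rise to a double bond.

Each product is a bicycle with bridgeheads C10 and C4, joined by three two-atom bridges: C3-C6, N11-N1 and N7-N8.

The kind of energy and the medium stay the same throughout: electronic energy, in the gas phase; no lower barrier is named where the two lie within 1.0 kcal/mol; the two barriers have the same kind of zero: the separated molecules; the energies at both levels rest on the geometries optimised at B3LYP-D3(BJ)/def2-SVP.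

At M06-2X/def2-TZVP the barrier is 18.9 kcal/mol for the (trimethylsilyl)methyl member and 17.4 kcal/mol for the hydrogen member, a gap of 1.5 kcal/mol with the hydrogen member as the lower.

For the (trimethylsilyl)methyl member the barrier at ωB97M-V/def2-TZVP is 18.7 kcal/mol, for the hydrogen member it is 17.9 kcal/mol: the two lie 0.8 kcal/mol apart, too close to call.

Set against M06-2X/def2-TZVP, ωB97M-V/def2-TZVP moves the (trimethylsilyl)methyl member's barrier by -0.2 kcal/mol and the hydrogen member's by +0.5 kcal/mol: the gap (the hydrogen member's barrier less the (trimethylsilyl)methyl member's) goes from -1.5 kcal/mol to -0.8 kcal/mol and so moves by 0.7 kcal/mol.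

Taking the counted pairs of the class together, 150 pairs of 119 reactions, a gap moves by 0.4 kcal/mol in the median where a barrier moves by 0.3 kcal/mol (sizes alone), and by 0.7 kcal/mol or less in eight pairs of ten; 62 of the pairs have a gap that is called at M06-2X/def2-TZVP: at ωB97M-V/def2-TZVP the order is kept in 49 of these, turned round in none and too close to call in 13; the class's count takes in this pair too.

Turning to a further pair of the class, the gap at ωB97M-V/def2-TZVP is usually found within 0.7 kcal/mol of the gap at M06-2X/def2-TZVP; a barrier by itself moves by 0.3 kcal/mol in the median, no further than a gap (0.4 kcal/mol); these numbers are on the change of level alone, not on how true either level is.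

Here the gap moves by 0.7 kcal/mol, which is within the allowance of 0.7 kcal/mol; the pair's order, called at M06-2X/def2-TZVP, comes too close to call at ωB97M-V/def2-TZVP.

How often such an estimate holds was counted on some computed cases of the class; for further cases it may hold less often.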